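`F[C:6]1=[C:2](Cl)[CH2:3][C:4](=[O:5])[CH2:7]1`

I start with what sits on the ring. The reactant is a five-membered ring ketone. Its ketone carbon C4 carries O5 and has a methylene carbon on each side, C3 and C7. C3 is bonded to C2, which carries the chlorine. C7 is bonded to C6, which carries the fluorine. C2 and C6 share the ring double bond, so each halogen sits on an alkene carbon, one carbon removed from C4. The step as drawn is `F[C:6]1=[C:2](Cl)[CH2:3][C:4](=[O:5])[CH2:7]1>>[O+:5]#[C-:4].F[C:6](=[CH2:7])[C:2](Cl)=[CH2:3]`. The step drawn here, read from left to right, is a cheletropic loss of carbon monoxide from a cyclic ketone to a diene.

Reading the drawing, C3-C4 and C7-C4 break, so C4 leaves the ring with O5 as carbon monoxide. C2-C3 rises to a double bond and C7-C6 rises to a double bond, while C6-C2 drops to a single bond. C4-O5 goes from the double bond of the ketone to the triple bond drawn for carbon monoxide. That leaves a chain of four carbons, C3, C2, C6 and C7, as the diene: the methylene carbons are its two ends, and the chlorine and the fluorine sit on its two inner carbons. Neither halogen leaves its carbon in the drawing, and the hydrogens stay where they are as well.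

What should happen, going by the structures alone? The forecaster reasoned that one stage was likely because breaking only one of the two bonds to C4 would leave an unstabilized diradical or zwitterion, a mistaken premise, since the radical or charge left on C3 or C7 would be allylic and so stabilized by resonance. It pictured both bonds stretching in a single transition state as the diene took shape. The forecaster judged that this plain ring would not part easily with its carbonyl group, which it thought a strong bond to give up. The forecaster expected C3-C4 to change before C7-C4, because the chlorine on C2 should accept the new double bond to C3 more readily than the fluorine on C6 would accept its own. The transition state should then lie roughly midway between the two ends of the reaction, since bond breaking and the shift of the double bonds were expected to stay in balance.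

Now the calculation. For everything that comes, barriers are counted from the minimum at the reactant end of the path; unless something else is named they are given in electronic energy, in the gas phase, at B3LYP-D3(BJ)/def2-SVP. The bonds are followed by strength as well as by length, and by bond order is meant the Wiberg bond order in the IAO basis, by charge the IAO charge.

The place to begin is the pair of ring bonds at C4, C7-C4 and C3-C4. At 2% of the stretch of the path in which the bonds change the electronic energy at B3LYP-D3(BJ)/def2-SVP in the gas phase is 19.0 kcal/mol above the minimum at the reactant end of the path, with C7-C4 at 1.63 Å (bond order 0.89), C3-C4 at 1.58 Å (0.92). Next I look at the same two bonds at the saddle point, the top of the climb. At 51% of that stretch the energy is 53.9 kcal/mol, with C7-C4 at 2.16 Å (bond order 0.39), C3-C4 at 2.07 Å (0.44). At 51% of that stretch the path is not yet at its end: the energy there lies 26.6 kcal/mol above the minimum at the product end of the path. The calculation gives a reaction energy of 27.3 kcal/mol in electronic energy between the minima at the two ends of the path at B3LYP-D3(BJ)/def2-SVP in the gas phase.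

Where on the path is that saddle point? The transition state lies at 51% of the stretch of the path in which the bonds change. On its position, the blind forecast that the transition state would be central holds: judged by how far the bond changes have come, the transition state is central.

How high is it? The climb from the ketone comes out as a barrier of 53.9 kcal/mol in electronic energy above the minimum at the reactant end of the path at B3LYP-D3(BJ)/def2-SVP in the gas phase. Beside it stands a barrier of 56.5 kcal/mol in electronic energy above the minimum at the reactant end of the path at ωB97M-V/def2-TZVP//B3LYP-D3(BJ)/def2-SVP in the gas phase. For the height itself, the blind forecast of 47.0 kcal/mol for the barrier in electronic energy above the minimum at the reactant end of the path at B3LYP-D3(BJ)/def2-SVP in the gas phase came out 6.9 kcal/mol too low.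

Do the two bonds to C4 change together or one after the other? C7-C4 is half changed at 45% of the stretch of the path in which the bonds change, and C3-C4 is half changed at 49% of that stretch. The blind forecast that C3-C4 would change before C7-C4 along the path stays open: the calculation does not settle it. Taking the path as a whole, the forecast that the path would run in one stage holds: along the path the bonds change in one stage.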